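Notes to self on `[H]/[N:4]=[C:3](/N)[N:8](N)[CH2:7]O>>N/[N:8]=[C:3](\N)[NH:4][CH2:7]O`. The forecaster thought of it at once as a hydroxymethyl carbon handed from one nitrogen of a guanidine-like unit to the other. To the forecaster the four reacting atoms would close into a small ring, with C7 bridging the two nitrogens.

What I can read off the drawings myself. The reactant is `[H]/[N:4]=[C:3](/N)[N:8](N)[CH2:7]O` and the product is `N/[N:8]=[C:3](\N)[NH:4][CH2:7]O`. In the reactant C7 is bonded to N8, and N8 also carries an amino group and is singly bonded to C3. N4 carries one hydrogen and is doubly bonded to C3. In the product C7 is bonded to N4, and N8 is doubly bonded to C3. So C7-N8 breaks and C7-N4 forms. N4-C3 drops to a single bond, and C3-N8 rises to a double bond. The ring of reacting atoms has four members: N4, C3, N8 and C7.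

Now the reasoning toward the guesses. The forecaster reasoned that a saturated carbon shifting over this backbone should be costly, since it would have to hold partial bonds to two nitrogens at once in a four-membered arrangement with poor overlap. It reasoned that the cost should be something like a carbon-nitrogen bond partly repaid by the forming one. The forecaster thought two things might soften this. The hydroxyl oxygen could donate into the carbon as it became positive, and the nitrogens could stabilise that charge while the guanidine part took on anionic character. The forecaster expected a high barrier all the same. On geometry, the forecaster argued that both sides are isomers of one skeleton, so the reaction energy should be small. From that it inferred that the transition state should be roughly symmetric, with both changing bonds stretched to nearly equal lengths and the breaking one slightly longer. That reasoning would put the transition state centrally between the two sides.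

Next, the saddle point itself. The calculation gives lengths of 2.24 Å for C7-N8 and 2.38 Å for C7-N4 at the transition state. The guess that the breaking bond would be slightly longer than the forming one does not hold. For what follows, the charges are IAO charges and the bond orders are of Wiberg's kind, in the IAO basis, at B3LYP-D3(BJ)/def2-SVP on the data set's geometries. The calculation gives a C7-N8 bond order of 0.35 at the transition state and a C7-N4 bond order of 0.25. On how far each has come: C7-N8 has made 65% of its change in bond order, and C7-N4 has made 25% of its change in bond order. C7-N8 is further along than C7-N4 at the transition state. For the pair as a whole, on average the two forming and breaking bonds stand at 45% of their change in bond order at the transition state. The backbone shows an N4-C3 bond order of 1.51 and a C3-N8 bond order of 1.27. For the charges on the migrating carbon and the two nitrogens, the calculation gives C7 with a charge of 0.08 e, N4 with a charge of -0.57 e and N8 with a charge of -0.37 e.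

Then the energies. A convention to fix beforehand: unless something else is named, an energy here is an electronic energy at B3LYP-D3/TZVP in the gas phase, and a barrier is counted from the reactant as the data set optimised it on its own. Bond orders and charges are ours, at B3LYP-D3(BJ)/def2-SVP on the geometries of the RGD1 data set; the energies are that set's own, at B3LYP-D3/TZVP; the set assigned the saddle point to this reaction with a trained classifier, and it reports no path followed from it at a DFT level. The data set lists this step in the opposite direction: the side told here as the reactant is the one that it lists as the product, and the barrier told here is counted from the data set's own energies of the saddle point and of that side. The calculation gives a barrier in electronic energy at B3LYP-D3/TZVP in the gas phase (above the reactant as the data set optimised it on its own) that comes to 61.5 kcal/mol. Between the two sides it gives a reaction energy in electronic energy at B3LYP-D3/TZVP in the gas phase (between the molecules of the two sides, each as the data set optimised it on its own) that comes to -5.4 kcal/mol. For the way back it gives a reverse barrier of 66.9 kcal/mol in electronic energy at B3LYP-D3/TZVP in the gas phase (above the product as the data set optimised it on its own).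

Item by item, for calibration. On the barrier: the blind forecast of 46.0 kcal/mol for the barrier in electronic energy at B3LYP-D3/TZVP in the gas phase (above the reactant as the data set optimised it on its own) lies 15.5 kcal/mol under the calculated value. On the breaking bond: the blind forecast of 2.10 Å for C7-N8 at the transition state is 0.14 Å shorter than the calculated value and counts as a hit. On the forming bond: the forecast of 2.05 Å for C7-N4 is 0.33 Å shorter than the calculated value. On the position of the saddle point: the blind forecast that the transition state would be central holds: the saddle point is central.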